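Which bonds have to be made and broken, and between which labelled atoms, in `[CH:5]#[N+:7][CH2-:1].COC(=O)[C:8](CO)=[CH2:9]>>COC(=O)[C@@:8]1(CO)[CH2:1][N:7]=[CH:5][CH2:9]1`?

As drawn, from left to right, this step is a 1,3-dipolar cycloaddition of a nitrile ylide to an alkene.

Two bonds form, C5-C9 and C1-C8, and none breaks. C9-C8 drops to a single bond. The step therefore joins the two molecules at both ends of each reacting unit.

What does the ylide bring to these bonds? In `[CH:5]#[N+:7][CH2-:1]` the heavy atoms make a chain of three. C5 is the carbon at one end, with one hydrogen and a triple bond to N7. N7 stands in the middle and bears the formal positive charge. C1 is the methylene carbon at the other end and bears the formal negative charge. The two new bonds go to C5 and C1, the ends of the chain, and N7 takes on no new partner.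

What does the alkene bring? In `COC(=O)[C:8](CO)=[CH2:9]` the double bond runs from C8 to C9. C9 is a terminal methylene carbon with two hydrogens and no other group. C8 carries no hydrogen: it bears a methyl ester group and a hydroxymethyl group, both on this one alkene carbon.

Which end meets which, and what is new in the product? In `COC(=O)[C@@:8]1(CO)[CH2:1][N:7]=[CH:5][CH2:9]1` C5 is bonded to the bare methylene carbon C9, and C1 to the substituted carbon C8. This closes a five-membered ring with one nitrogen and one double bond, which joins N7 and C5. C8 now bears four carbon substituents and is drawn as a stereocentre, and the formal charges are gone.

Barriers from the complex of the two partners, in electronic energy, in the gas phase, on geometries optimised at B3LYP-D3(BJ)/def2-SVP. The barriers here count from the complex to which the two molecules first bind: at B3LYP-D3(BJ)/def2-SVP it lies 8.9 kcal/mol below them, and from them the barrier would read -5.6 kcal/mol, a negative number. One caution: in a basis of this size each partner borrows the other's basis functions once the two are close, which lowers the complex and the transition state by a few kcal/mol against the separated molecules (basis-set superposition).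

3.3 kcal/mol at B3LYP-D3(BJ)/def2-SVP, 3.8 kcal/mol at B3LYP-D3(BJ)/def2-TZVP: this step's barrier moves by +0.5 kcal/mol between the two. Of its class 193 steps are computed alike: for them that move has a median of +0.3 kcal/mol, and eight of ten lie between -0.3 kcal/mol and +0.7 kcal/mol: this step lies inside that span. A small median move, +0.3 kcal/mol: what counts on a next step of this class computed alike is the allowance, 0.6 kcal/mol around the barrier at B3LYP-D3(BJ)/def2-SVP with the median added: it held in eight of ten or more of these steps. This step's own sum, 3.6 kcal/mol, misses its barrier at B3LYP-D3(BJ)/def2-TZVP by 0.2 kcal/mol: within the allowance; taken as it is, the barrier at B3LYP-D3(BJ)/def2-SVP misses that at B3LYP-D3(BJ)/def2-TZVP by 0.5 kcal/mol; this step is one of the 193 steps counted.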